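I start with two members, the formyl member and the methoxy member. The formyl member is drawn as `c1ccc([C:9]#[N+:1][CH2-:2])cc1.O=C[CH:8]=[CH2:4]>>O=C[C@@H:8]1[C:9](c2ccccc2)=[N:1][CH2:2][CH2:4]1`. The methoxy member is drawn as `c1ccc([C:9]#[N+:1][CH2-:2])cc1.CO[CH:8]=[CH2:4]>>CO[C@H:8]1[C:9](c2ccccc2)=[N:1][CH2:2][CH2:4]1`. I read the shared part off these drawings. Both begin from `[CH2-:2][N+:1]#[C:9]c1ccccc1`. In that molecule C2 carries the negative formal charge and N1 the positive one. N1 is triply bonded to C9, and C9 bears the phenyl ring. The second molecule has a double bond between C8 and C4. Two new bonds form, C9-C8 and C2-C4. C8-C4 drops to a single bond, and N1-C9 drops to a double bond. The drawn product `O=C[C@H]1CCN=C1c1ccccc1` has a five-membered ring. That settles what is common.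

Now the difference. It sits on C8, one of the two alkene carbons that take a new bond. C4 is a bare methylene end in every member. In the formyl member a carbon is bonded to C8, and that carbon is double-bonded to oxygen. In the methoxy member an oxygen is bonded to C8, and that oxygen bears a methyl group. Two members remain. One is the cyanomethyl member, with `[CH2:4]=[CH:8]CC#N`, where a methylene stands between C8 and the cyano group. The other is the trifluoromethyl member, with `[CH2:4]=[CH:8]C(F)(F)F`, where the carbon on C8 bears three fluorine atoms. So I have two groups as drawn. Three members put a carbon on C8, and one puts an oxygen there.

I write down what is open. How high is each barrier? Which quantity changes from member to member along with it?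

Energies come next. Unless the sentence names something else, read every energy as electronic energy at ωB97M-V/def2-TZVP on geometries from B3LYP-D3(BJ)/def2-SVP in the gas phase and every barrier as measured from the separated molecules. Across the series the calculation gives a range of 11.2 kcal/mol between the lowest and the highest value of the barrier in electronic energy above the separated molecules at ωB97M-V/def2-TZVP//B3LYP-D3(BJ)/def2-SVP in the gas phase in the series. I put the four in order: in rising order of the barrier in electronic energy above the separated molecules at ωB97M-V/def2-TZVP//B3LYP-D3(BJ)/def2-SVP in the gas phase: the formyl member, -1.7 kcal/mol; the trifluoromethyl member, 1.3 kcal/mol; the cyanomethyl member, 3.3 kcal/mol; the methoxy member, 9.5 kcal/mol.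

Now I go to the atoms, and I fix my terms. By bond order is meant the Wiberg bond order in the IAO basis, by charge the IAO charge, at B3LYP-D3(BJ)/def2-SVP. I begin with the bond that reaches C8. In rising order of the length of C9-C8 at the transition state: the methoxy member, 2.36 Å; the cyanomethyl member, 2.41 Å; the trifluoromethyl member, 2.52 Å; the formyl member, 2.59 Å. Does that distance go along with the barrier?

Among the four members, the C9-C8 distance at the transition state shrinks as the barrier in electronic energy above the separated molecules at ωB97M-V/def2-TZVP//B3LYP-D3(BJ)/def2-SVP in the gas phase rises.

I move to the charge on C8, the atom that carries the varied group. In rising order of the charge on C8 at the transition state: the trifluoromethyl member, -0.22 e, and the formyl member, -0.20 e, about the same; the cyanomethyl member, -0.15 e; the methoxy member, 0.05 e. Does this charge go along with the barrier?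

Among the four members, in every pair that differs in both, the lower barrier in electronic energy above the separated molecules at ωB97M-V/def2-TZVP//B3LYP-D3(BJ)/def2-SVP in the gas phase goes with the more negative charge on C8 at the transition state; in one further pair the barrier differs though that charge does not.

I turn to the other carbon of the double bond, C4. In rising order of the charge on C4 at the transition state: the methoxy member, -0.40 e; the cyanomethyl member, -0.32 e; the trifluoromethyl member, -0.29 e, and the formyl member, -0.27 e, about the same.

One thing remains, the position of the saddle point on the path. The transition state is early in all four members. How far has each new bond come in the formyl member? C9-C8 has covered 13% of the way to its product bond order at the transition state of the formyl member, and C2-C4 has covered 22% of the way to its product bond order. And in the methoxy member? C9-C8 has covered 26% of the way to its product bond order at the transition state of the methoxy member, and C2-C4 has covered 26% of the way to its product bond order. What about the other two members? C2-C4 and C9-C8 are about equally far along at the transition state of the cyanomethyl member, and C2-C4 and C9-C8 are about equally far along at the transition state of the trifluoromethyl member.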